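`CC(C)(C)[C:7]1([N+:4](=[O:9])[O-:3])CC[CH2:1]1`

On C7 sit a nitro group and a tert-butyl group, and right next to it stands C1, a ring carbon with two hydrogens, one of them H1: `CC(C)(C)[C:7]1([N+:4](=[O:9])[O-:3])CC[CH2:1]1>>CC(C)(C)[C:7]1=[CH:1]CC1.[N:4](=[O:9])[OH:3]`. The step drawn here, read from left to right, is a five-centre loss of nitrous acid from a nitroalkane. The starting material is one molecule, a nitrocyclobutane whose ring holds four carbons and no other atoms. The right-hand side has two molecules: `CC(C)(C)[C:7]1=[CH:1]CC1`, a cyclobutene, and `[O:9]=[N:4][OH:3]`, nitrous acid. The new bond on the product side is H1-O3: H1 passes from C1 to O3, and H1-C1 breaks. C7-N4 also breaks, and the nitrogen leaves carbon with both of its oxygens, O3 and O9. C1-C7 rises to a double bond. In the cyclobutene, C7 bears the tert-butyl group and C1 bears one hydrogen. In the drawn reactant, N4 carries a formal positive charge and O3 a formal negative charge. In the drawn nitrous acid, both atoms are neutral, and O3 carries the former H1.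

The comparison is of electronic energies in the gas phase; a reaction energy is the difference between the separate, relaxed molecules of the two sides; the geometries come from B3LYP-D3(BJ)/def2-SVP and stay the same at both levels. At M06-2X/def2-TZVP this step's reaction energy is 24.9 kcal/mol; at ωB97M-V/def2-TZVP it is 24.5 kcal/mol: a shift of -0.4 kcal/mol. For this class (94 counted steps), the median shift is -0.6 kcal/mol and eight of ten fall between -0.9 kcal/mol and -0.1 kcal/mol; this step, one of those counted, lies inside that span. As to a further step of the class, its reaction energy at M06-2X/def2-TZVP less 0.6 kcal/mol stands for the one at ωB97M-V/def2-TZVP; 0.5 kcal/mol is the margin, that span's farthest reach from its median; what the margin covers is the shift's spread among the counted steps, not the error of either level; in this class the margin exceeds half of the median shift (0.5 kcal/mol against 0.6 kcal/mol): eight of ten counted steps shift the same way, by anything from -0.9 kcal/mol to -0.1 kcal/mol, so the rule gives the direction rather than the size. Applied to this step, the rule turns 24.9 kcal/mol into 24.3 kcal/mol (less 0.6 kcal/mol); the value computed at ωB97M-V/def2-TZVP is 24.5 kcal/mol; the difference, 0.2 kcal/mol, is inside the margin; without the median shift the two values lie 0.4 kcal/mol apart.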